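`CC/[CH:1]=[N+:7](/C)[CH2-:3].CC(C)[C:5]#[CH:8]`

Five atoms form the ring in which the bonds change: C1, N7, C3, C5 and C8. The step as drawn is `CC/[CH:1]=[N+:7](/C)[CH2-:3].CC(C)[C:5]#[CH:8]>>CC[C@H:1]1[N:7](C)[CH2:3][C:5](C(C)C)=[CH:8]1`. Three of the five atoms belong to `CC/[CH:1]=[N+:7](/C)[CH2-:3]`. In this species N7 stands in the middle, with a double bond to C1 and a single bond to C3, and it carries a methyl group and a formal positive charge. C1 bears an ethyl group and one hydrogen; C3 is a methylene end with a formal negative charge. The remaining two atoms belong to `CC(C)[C:5]#[CH:8]`, in which a triple bond joins C5 and C8. C5 carries the isopropyl group and C8 a hydrogen. The drawn structures fix the pairing of the ends: C1 meets C8, and C3 meets C5. Two bonds form, C1-C8 and C3-C5. C1-N7 drops to a single bond, and C5 and C8 are joined by a double bond in `CC[C@H:1]1[N:7](C)[CH2:3][C:5](C(C)C)=[CH:8]1`. That molecule holds a five-membered ring closed through N7, with the ethyl group on C1, the isopropyl group on C5 and the methyl group on N7. All ring atoms of that molecule are formally neutral.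

As drawn, from left to right, this step is a 1,3-dipolar cycloaddition of an azomethine ylide to an alkyne.

The path of this step can now be followed from the reactant end. Unless something else is named, barriers are counted from the complex of the two partners and given in electronic energy, in the gas phase, at B3LYP-D3(BJ)/def2-SVP. By bond order is meant the Wiberg bond order in the IAO basis, by charge the IAO charge. For C1-C8 and C3-C5, the two bonds to watch, the calculation finds that the point at 1% of the stretch of the path in which the bonds change has an electronic energy at B3LYP-D3(BJ)/def2-SVP in the gas phase of 2.3 kcal/mol above the complex of the two partners, with 2.77 Å for C1-C8 (bond order 0.07), 2.87 Å for C3-C5 (0.07). How high is the barrier? The computed profile has a barrier of 4.6 kcal/mol at B3LYP-D3(BJ)/def2-SVP in the gas phase, in electronic energy, above the complex of the two partners, and beside it stands a barrier of 6.0 kcal/mol at ωB97M-V/def2-TZVP//B3LYP-D3(BJ)/def2-SVP in the gas phase, in electronic energy, above the complex of the two partners. Where on the stretch does the transition state lie? The transition state comes at 27% of the stretch of the path in which the bonds change. How far have the two forming bonds come there? Early or late is judged here by the bond orders: on average the two forming bonds have come 19% of their way at the transition state (early under 40%, late over 60%), which makes it early; the place on the way, in per cent of the stretch, is a second measure. And do C1-C8 and C3-C5 differ at that point? C1-C8 and C3-C5 are about equally far along at the transition state. Do these two bonds change together or one after the other? Along the path C1-C8 and C3-C5 change together. The path has a single stage.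

C1-C8 and C3-C5 are the bonds to read again, and in the computed path the point at 97% of the stretch of the path in which the bonds change has an electronic energy at B3LYP-D3(BJ)/def2-SVP in the gas phase of 59.4 kcal/mol below the complex of the two partners, with 1.64 Å for C1-C8 (bond order 0.95), 1.60 Å for C3-C5 (0.95). From the point at 97% of that stretch the energy has 19.0 kcal/mol yet to fall to the minimum at the product end of the path. The calculation gives a -78.4 kcal/mol reaction energy at B3LYP-D3(BJ)/def2-SVP in the gas phase, in electronic energy, between the minima at the two ends of the path.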